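The forecaster could see the structures of one step, the bonds that change in it, the level and the medium. The numbers of the calculation stayed hidden from it: every energy, every length and every charge. Three things were asked of it: a barrier, the lengths of the two forming bonds, and the position of the transition state. The step as drawn is `COC(=O)[N:4]=[N+:5]=[N-:9].CCOC[C:3]#[CH:6]>>CCOC[c:3]1[n:9][n:5][n:4](C(=O)OC)[cH:6]1`. As drawn, from left to right, this step is a 1,3-dipolar cycloaddition of an azide to an alkyne. Partner A is `COC(=O)[N:4]=[N+:5]=[N-:9]`, which bears N4, N5 and N9, and partner B is `[CH:6]#[C:3]COCC`, which bears C3 and C6. In the drawing, N4 carries the methoxycarbonyl group, C3 carries the ethoxymethyl group and C6 carries a hydrogen. C3 and C6 are the two ends of the triple bond. N4 and N9 are the two ends of the azide chain, with N5 between them. Two bonds form, N4-C6 and N9-C3. The product is a five-membered ring.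

The forecaster reasoned that the methoxycarbonyl group on N4 would draw electron density out of the azide and lower its empty orbitals. It reasoned that this would make partner A more reactive than a simple alkyl azide. The barrier should therefore lie somewhat below that of unactivated alkyne and azide pairs. The forecaster reasoned that the group on C3 would hold N9 off, so N9-C3 should be the longer forming bond. The forecaster judged that the terminal C6 would carry the larger coefficient of the occupied pi orbital, so N4-C6 should be the shorter forming bond. The forecaster pictured both forming bonds still long at the transition state and the triple bond only slightly stretched. It concluded that the transition state would be central.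

The path runs in one stage. The first question is geometric: how far apart do the reacting atoms stand at the saddle point? The calculation finds N4-C6 at 2.20 Å at the transition state; the forecast of 2.17 Å for N4-C6 turned out 0.03 Å too short, which counts as a hit. The other forming bond comes in at N9-C3 at 2.17 Å. The forecast of 2.30 Å for N9-C3 turned out 0.13 Å too long, which counts as a hit. The ring itself has N4-C6 at 1.37 Å at the product end of the path and N9-C3 at 1.38 Å.

Lengths alone leave open how much bonding has taken place, and bond orders come next. The charges are IAO charges and the bond orders are of Wiberg's kind, in the IAO basis, at B3LYP-D3(BJ)/def2-SVP. The bond order of N4-C6 at the transition state, 0.26, and that of N9-C3, 0.30, are about the same. Inside the partners stand an N5-N9 bond order of 2.17 at the transition state and a C6-C3 bond order of 2.53. N4-C6 has made 22% of its change in bond order, and N9-C3 has made 23% of its change in bond order. The two forming bonds have made 23% of their change in bond order on average. The blind forecast that the transition state would be central does not hold: this is an early transition state. On the balance of the two forming bonds, N9-C3 and N4-C6 are about equally far along at the transition state, with a synchronicity of 0.97 at the transition state.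

Charge is the next question. Partner B has given up 0.07 e of charge at the transition state, and partner A has taken up 0.07 e of charge at the transition state. The azide end that meets the terminal carbon, N4, has a charge of -0.29 e on N4 at the reactant end of the path, beside a charge of -0.22 e on N4 at the transition state. The terminal carbon C6 has a charge of -0.24 e on C6 at the reactant end of the path, beside a charge of -0.17 e on C6 at the transition state. At the opposite side of the forming ring, N9 has a charge of -0.11 e on N9 at the reactant end of the path, beside a charge of -0.12 e on N9 at the transition state. Its carbon, C3, has a charge of -0.04 e on C3 at the reactant end of the path, beside a charge of -0.06 e on C3 at the transition state. The frontier orbitals of the separated molecules can be compared in the same spirit. The gap from the HOMO of partner A to the LUMO of partner B at B3LYP-D3(BJ)/def2-SVP, 8.7 eV, is larger than the gap from the HOMO of partner B to the LUMO of partner A at B3LYP-D3(BJ)/def2-SVP, 5.8 eV.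

Energies come last. The setting, unless another is named: electronic energy, ωB97M-V/def2-TZVP//B3LYP-D3(BJ)/def2-SVP, the gas phase, with a barrier measured from the separated molecules. The next question is what it costs to bring the two partners into the shape of the transition state. The electronic distortion energy of partner B at B3LYP-D3(BJ)/def2-SVP in the gas phase, 7.2 kcal/mol, is smaller than that of partner A, 19.9 kcal/mol. The 19.9 kcal/mol of electronic energy to distort partner A, the 7.2 kcal/mol of electronic energy to distort partner B and the electronic interaction energy of -13.6 kcal/mol between them add up to the barrier of 13.5 kcal/mol in electronic energy above the separated molecules at B3LYP-D3(BJ)/def2-SVP in the gas phase. Across the whole step the calculation places a -68.7 kcal/mol reaction energy at ωB97M-V/def2-TZVP//B3LYP-D3(BJ)/def2-SVP in the gas phase, in electronic energy, between the separate, relaxed molecules of the two sides. The climb to the saddle point closes the account: the computed value is a barrier of 20.5 kcal/mol at ωB97M-V/def2-TZVP//B3LYP-D3(BJ)/def2-SVP in the gas phase, in electronic energy, above the separated molecules, and the blind forecast of 21.0 kcal/mol for the barrier in electronic energy above the separated molecules at ωB97M-V/def2-TZVP//B3LYP-D3(BJ)/def2-SVP in the gas phase turned out 0.5 kcal/mol too high, which counts as a hit.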